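`CC(=O)N/[CH:8]=[CH:5]/[O:2][CH2:4][CH:9]=[CH2:3]`

Six atoms make up the ring in which the bonds change: C8, C5, O2, C4, C9 and C3, and at the transition state this ring has the shape of a boat. In the reactant, `CC(=O)N/[CH:8]=[CH:5]/[O:2][CH2:4][CH:9]=[CH2:3]`, the same six atoms form an open chain with C8 and C3 as its two ends. The molecule is an ether, and O2 links a vinyl unit, C5 and C8, to an allyl unit, C4, C9 and C3. On the vinyl side, C5 and C8 share a double bond and each carries one hydrogen. C5 is bonded to O2, and C8 carries the nitrogen of an acetamido group, which bears one hydrogen and an acetyl group. As drawn, this nitrogen and O2 stand trans across the double bond. On the allyl side, C4 is a methylene group bonded to O2, C9 carries one hydrogen, and C3 is a terminal methylene group, joined to C9 by a double bond. The allyl unit has no substituent.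

In this step, C8-C3 forms between the two ends of the chain, and O2-C4 breaks at its middle. C5-O2 rises to a double bond and C4-C9 rises to a double bond, while C8-C5 drops to a single bond and C9-C3 drops to a single bond. The product is `C=CC[C@@H](C=O)NC(C)=O`, with the labels `CC(=O)N[C@@H:8]([CH2:3][CH:9]=[CH2:4])[CH:5]=[O:2]`. O2 stays on C5, which is now an aldehyde carbon with its one hydrogen. The acetamido group stays on C8, unchanged, and stands next to the aldehyde group. C8 now carries four different groups, as the hydrogen, the nitrogen, C5 and C3 are all bonded to it, and the product is drawn with one configuration at this carbon. The three-carbon unit is attached through C3, a methylene group in the product, and ends in a terminal vinyl group made up of C9 and C4. C4, the carbon that was bonded to O2 in the reactant, is the terminal methylene group of the product.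

This reaction's class has a card, which rests on 54 reactions of our own computing; each is, as drawn, a Claisen-type [3,3]-sigmatropic rearrangement of an allyl vinyl or allyl aryl ether, sulfide or amine, and has a path that joins its two ends; all of them are computed here along the path that passes through a boat-shaped saddle point, start from a 1-substituted allyl vinyl ether, and vary in the (E) group on the end carbon of the vinyl part. The level is ωB97M-V/def2-TZVP//B3LYP-D3(BJ)/def2-SVP in the gas phase, the energies are electronic, and a barrier counts from the minimum at the reactant end of the path. On the card the middle eight tenths of the barriers run from 34.3 kcal/mol to 37.4 kcal/mol, around a median of 36.1 kcal/mol. As an estimate for a member left out, the median of the others has a mean absolute error of 0.9 kcal/mol; for 94% of the members it lies within two kcal/mol. The card's estimate for this reaction, made without it, comes to 36.1 kcal/mol. Computed for this reaction itself, the barrier is 34.2 kcal/mol. That lies at the lower edge of the span of the card's middle eight tenths. The estimate is 1.9 kcal/mol too high; this miss is larger than the card's mean error, 0.9 kcal/mol. At the saddle point, for C8-C3 the card's middle eight tenths run from 2.41 Å to 2.51 Å, the card's estimate is 2.45 Å, the calculated length 2.50 Å; for O2-C4 the card's middle eight tenths run from 1.98 Å to 2.04 Å, the card's estimate is 2.01 Å, the calculated length 2.04 Å. As judged by how far its bonds have changed, the saddle point is central.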